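`COc1ccc(/[C:5](=[CH:7]/[CH:3]=[N:9]/C)[CH3:8])cc1>>COc1ccc([C:5](/[CH:7]=[CH:3]\[NH:9]C)=[CH2:8])cc1`

`C/[N:9]=[CH:3]/[CH:7]=[C:5](/c1cccc([N+](=O)[O-])c1)[CH3:8]>>C[NH:9]/[CH:3]=[CH:7]\[C:5](c1cccc([N+](=O)[O-])c1)=[CH2:8]`

Taken from left to right as drawn, each of the two reactions is a [1,5] sigmatropic shift of hydrogen from a methyl group, cis to the imine carbon and facing the lone pair of nitrogen, to the nitrogen of a 1-azadiene, giving a dienamine.

The 4-methoxyphenyl member and the 3-nitrophenyl member share one chain of five atoms, N9, C3, C7, C5 and C8, in that sequence, and both carry a methyl group on N9. The left-hand side of each reaction is an azadiene with C3-N9 and C5-C7 as its double bonds and C8 as a methyl carbon on C5, with H8 among its hydrogens. The right-hand side of each is a dienamine with the former H8 on N9 and a methylene end at C8. H8-N9 forms and H8-C8 breaks. C8-C5 and C7-C3 each rise to a double bond, and C5-C7 and C3-N9 each drop to a single bond. The members differ in one group, the substituted phenyl ring on C5. In the 4-methoxyphenyl member, a methoxy group stands para to the ring carbon bonded to C5. In the 3-nitrophenyl member, a nitro group stands meta to that ring carbon. On both sides of each reaction, the ring is attached directly to C5, an atom whose bonds change. The methoxy and nitro groups lie further off, on the ring, away from the atoms whose bonds change.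

The structures of reactants and products were optimised once, at B3LYP-D3(BJ)/def2-SVP, and both levels use them; for both members the reaction energy is taken between the reactant and the product, each at its lowest located minimum, right-hand side less left-hand side; lower means more negative or less positive, and a lower member is named only where the two differ by more than 1.0 kcal/mol; gas phase and electronic energy are common to the four reaction energies.

At B3LYP/def2-SVP the 4-methoxyphenyl member shows a reaction energy of 4.5 kcal/mol, the 3-nitrophenyl member one of 2.5 kcal/mol; the two differ by 2.0 kcal/mol, with the 3-nitrophenyl member the lower.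

At B3LYP-D3(BJ)/def2-SVP, 2.8 kcal/mol is computed as the reaction energy of the 4-methoxyphenyl member, 2.0 kcal/mol as that of the 3-nitrophenyl member: too close to call, the difference being 0.8 kcal/mol.

Run the 3-nitrophenyl member's reaction forwards and the 4-methoxyphenyl member's backwards, on paper: the energy of that exchange is the 3-nitrophenyl member's reaction energy less the 4-methoxyphenyl member's.

Between B3LYP/def2-SVP and B3LYP-D3(BJ)/def2-SVP the shifts in reaction energy are -1.7 kcal/mol for the 4-methoxyphenyl member, -0.5 kcal/mol for the 3-nitrophenyl member; the difference between the two changes by 1.2 kcal/mol, from -2.0 kcal/mol to -0.8 kcal/mol.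

In this class, where 163 pairs of 135 reactions are counted, 0.3 kcal/mol is the median size of a difference's change, 0.5 kcal/mol that of a reaction energy's shift; in eight pairs out of ten the change is 1.1 kcal/mol or less; of 123 pairs with a lower member at B3LYP/def2-SVP, that member is still the lower at B3LYP-D3(BJ)/def2-SVP in 104, the other one in none, and the call is too close in 19; this pair is one of the pairs counted for the class.

On a further pair from this class, the difference at B3LYP/def2-SVP serves as the estimate at B3LYP-D3(BJ)/def2-SVP, to within 1.1 kcal/mol eight times out of ten; of the 123 ranked pairs the ranking survives in 104; one reaction energy alone shifts by 0.5 kcal/mol in the median, more than the 0.3 kcal/mol of a difference but short of double; the accuracy of either level is not what these counts test.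

In this pair the difference changes by 1.2 kcal/mol, outside the rule's 1.1 kcal/mol; and a ranking is possible at B3LYP/def2-SVP (the 3-nitrophenyl member lower) but not at B3LYP-D3(BJ)/def2-SVP.

How often such an estimate holds was counted on some computed cases of the class; for further cases it may hold less often.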